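`O=[C:2]=[CH:8]Cl.CC(C)=[C:7]=[O:1]`

Which bonds have to be made and which broken among C7, C8, C2 and O1 in `O=[C:2]=[CH:8]Cl.CC(C)=[C:7]=[O:1]>>CC(C)=[C:7]1[C@@H:8](Cl)[C:2](=O)[O:1]1`? You can answer that from the two sides alone. Two bonds are new: C8-C7 forms, and C2-O1 forms. Does anything come apart entirely? No atom leaves either molecule, and the drawing shows two bonds that stay in place at a reduced order: C8-C2 drops to a single bond, and C7-O1 drops to a single bond.

Now, what are the molecules? On the left you have chloroketene, `O=[C:2]=[CH:8]Cl`. Its C2 carries a doubly bonded oxygen and is joined by a double bond to C8, and C8 bears a chlorine and a hydrogen. Beside it you have dimethylketene, `CC(C)=[C:7]=[O:1]`. Its C7 carries O1 through a double bond, and on its other side C7 has a double bond to a carbon bearing two methyl groups. On the right stands `CC(C)=C1OC(=O)[C@@H]1Cl`.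

The step drawn here, read from left to right, is a [2+2] cycloaddition of two ketenes to a 4-alkylidene beta-lactone (the diketene type).

Let us walk round the product, atom by atom. C7 is joined to C8 and to O1, O1 is joined to C2, and C2 is joined to C8, so a ring of four atoms closes. Which double bond of each ketene has been used? From chloroketene it is the carbon-carbon one, C8-C2, and its carbon-oxygen double bond stays as the carbonyl group on C2. From dimethylketene it is the carbon-oxygen one, C7-O1, and its carbon-carbon double bond stays, now outside the ring.

And what does each reacting atom bear? C8 has the chlorine and the hydrogen on it, and in the product it is a stereocentre, drawn with a defined configuration. C2 has its carbonyl oxygen. C7 has the double bond to the carbon with the two methyl groups, which therefore stand one atom away from the ring. O1 bears no group at all: in the product it is the ring oxygen, between C7 and C2.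

Energies are electronic, at B3LYP-D3(BJ)/def2-SVP in the gas phase, counted from the complex of the two partners; how far a bond has come means the share made of its change in Wiberg bond order between the path's two ends. 22.2 kcal/mol up to the saddle point, -32.0 kcal/mol from end to end of the path. The saddle point in numbers: C8-C7 2.02 Å (bond order 0.39) and C2-O1 2.11 Å (bond order 0.21). There the two forming bonds have come 30% of their way on the mean; in its class, 251 steps computed alike, the median is 33% and eight of ten lie between 26% and 44%: this step lies inside that span. Cut in two at their median reaction energy, -30.8 kcal/mol, these steps part so: the more downhill half has its saddle points at a median of 28%, the other half at 39%: in this class the bonds have come less far at the saddle points of the more downhill steps; this step is of the more downhill half. Three classes, computed alike and ordered by their median reaction energies, each with that median and, behind it, the median of how far the bonds have come at its saddle points: a Curtius rearrangement, 165 steps: -47.7 kcal/mol, 35%; this step's class, 251 steps: -30.8 kcal/mol, 33%; a 1,3-shift of a silyl group from nitrogen to oxygen, 46 steps: +9.2 kcal/mol, 51%. Of every 100 steps of this step's class 97 have the bond in C8-C7's place further along at the saddle point, 0 the one in C2-O1's place, and in 3 the two are level or no call can be made; in this step C8-C7 is the further along. In this step's class the bonds have come within 11 points of the class's median in eight of ten or more of the steps: so much to allow for on a next step of the class; less far the more downhill that next step is. At the more reliable ωB97M-V/def2-TZVP the median reaction energy for the Curtius rearrangement would be about -56 kcal/mol in place of -47.7 kcal/mol.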